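The ring in which the bonds change holds six carbon atoms, and the reaction as drawn names them: `C[C@H:6]([CH:4]=[CH2:1])[CH2:7][C:5](c1ccccc1)=[CH2:3]>>C/[CH:6]=[CH:4]/[CH2:1][CH2:3][C:5](c1ccccc1)=[CH2:7]`. Start at C1, the methylene end of the vinyl group, and walk through C4, C6, C7 and C5 to C3, the methylene end on the carbon that bears the phenyl group. In the transition state these six reacting atoms form a ring, a chair.

What changes along that ring? C1-C3 forms, a new bond between the two methylene ends. C6-C7 breaks; it links the carbon bearing the methyl group to the methylene group attached to C5. C4-C6 rises to a double bond and C7-C5 rises to a double bond, while C1-C4 drops to a single bond and C5-C3 drops to a single bond. The methyl group stays on C6 and the phenyl group stays on C5.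

The step drawn here, read from left to right, is a Cope rearrangement.

Where do the structures come from? The saddle point and the minima on both sides were optimised at B3LYP-D3(BJ)/def2-SVP, and every other level here is a single point on those same structures. What follows is electronic energy at B3LYP-D3(BJ)/def2-SVP in the gas phase wherever nothing else is named, with each barrier counted from the reactant at its lowest located minimum.

Two questions are open. What does each change of level do to the barrier of this one step? And what height does each level give it?

Take the changes of level in turn. The first single point keeps the density functional and exchanges the basis set, and in electronic energy in the gas phase, the change from B3LYP-D3(BJ)/def2-SVP to B3LYP-D3(BJ)/6-31G(d)//B3LYP-D3(BJ)/def2-SVP moves the barrier, counted from the reactant at its lowest located minimum, by 0.4 kcal/mol, which counts as about the same.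

The second single point stays on that basis set and takes another functional, and in electronic energy in the gas phase, the change from B3LYP-D3(BJ)/def2-SVP to M06-2X/6-31G(d)//B3LYP-D3(BJ)/def2-SVP raises the barrier, counted from the reactant at its lowest located minimum, by 2.0 kcal/mol.

With a third functional and a third basis set, in electronic energy in the gas phase, the change from B3LYP-D3(BJ)/def2-SVP to PBE0-D3(BJ)/def2-TZVP//B3LYP-D3(BJ)/def2-SVP lowers the barrier, counted from the reactant at its lowest located minimum, by 1.5 kcal/mol.

How high is the barrier at each level? Taking the levels in the same order, keeping the structures of the saddle point and of the minima on both sides as B3LYP-D3(BJ)/def2-SVP gave them, the barrier in electronic energy above the reactant at its lowest located minimum in the gas phase is 29.8 kcal/mol at B3LYP-D3(BJ)/def2-SVP, 29.3 kcal/mol at B3LYP-D3(BJ)/6-31G(d), 31.8 kcal/mol at M06-2X/6-31G(d) and 28.2 kcal/mol at PBE0-D3(BJ)/def2-TZVP.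

One question remains: how far apart in energy do the two sides of the step lie? Each side holds the same atoms and two carbon-carbon double bonds, with the phenyl group on C5 in both. The calculation has a -2.2 kcal/mol reaction energy in electronic energy between the separate, relaxed molecules of the two sides at B3LYP-D3(BJ)/def2-SVP in the gas phase. The first single point brings a -2.3 kcal/mol reaction energy in electronic energy between the separate, relaxed molecules of the two sides at B3LYP-D3(BJ)/6-31G(d)//B3LYP-D3(BJ)/def2-SVP in the gas phase. Next stands a -1.9 kcal/mol reaction energy in electronic energy between the separate, relaxed molecules of the two sides at M06-2X/6-31G(d)//B3LYP-D3(BJ)/def2-SVP in the gas phase. The series closes with a -2.2 kcal/mol reaction energy in electronic energy between the separate, relaxed molecules of the two sides at PBE0-D3(BJ)/def2-TZVP//B3LYP-D3(BJ)/def2-SVP in the gas phase.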